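`C=C[C:2]#[N+:7][O-:6].O=C1C=CC(=O)[CH:5]=[C:3]1Cl`

On seeing the two structures, the forecaster thought of a cycloaddition in which both new bonds would close in one event, though unevenly. The forecaster reasoned that the ring alkene, flanked by two carbonyl groups and bearing chlorine, should be short of electrons, so that the filled orbital of the three-atom unit would feed the empty orbital of the alkene. It reasoned that C2 would carry the greater weight of that filled orbital (a mistake, since in a nitrile oxide the greater weight lies on the oxygen) and that C5 should be the more exposed end of the alkene, so the carbon-carbon contact was expected to be tighter than the oxygen-carbon contact at the saddle point. The chlorine on C3 was expected to keep O6 further out. The forecaster thought the vinyl group would dull the three-atom unit somewhat, yet it expected the alkene to keep the climb from the complex within easy reach. The forecaster pictured a transition state standing in the middle of the path.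

What has to be known before any of this can be tested? To begin with, who is who: partner A is `C=C[C:2]#[N+:7][O-:6]`, which bears C2, O6 and N7, and partner B is `O=C1C=CC(=O)[C:3](Cl)=[CH:5]1`, which bears C3 and C5. As drawn, the whole change is `C=C[C:2]#[N+:7][O-:6].O=C1C=CC(=O)[CH:5]=[C:3]1Cl>>C=C[C:2]1=[N:7][O:6][C@:3]2(Cl)C(=O)C=CC(=O)[C@H:5]12`. C2-C5 forms and O6-C3 forms, and these close a five-membered ring fused to the six-membered ring of the dione. No bond of the drawn structures is broken.

How close do the carbon atoms stand at the saddle point? The optimised structure has C2-C5 measuring 2.10 Å at the transition state. The forecast of 2.15 Å for C2-C5 is 0.05 Å longer than the calculated value and counts as a hit. For scale, the finished ring shows C2-C5 measuring 1.52 Å at the product end of the path.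

And the oxygen end? There the saddle point shows O6-C3 measuring 2.33 Å at the transition state. On this second distance, the forecast of 2.45 Å for O6-C3 is 0.12 Å longer than the calculated value and counts as a hit. In the product this contact ends as O6-C3 measuring 1.42 Å at the product end of the path.

Distances alone leave open how much bonding exists across them. That calls for a definition: bond orders are Wiberg bond orders in the IAO basis and charges are IAO charges, at B3LYP-D3(BJ)/def2-SVP. With it in hand, the bond order of O6-C3 at the transition state, 0.20, is smaller than that of C2-C5, 0.35. How much of the journey is that for each bond? C2-C5 has covered 36% of the way to its product bond order at the transition state, and O6-C3 has covered 21% of the way to its product bond order. For the pair, the two forming bonds have made 28% of their change in bond order on average. Where on the path does this place the saddle point? The blind forecast that the transition state would be central does not hold: this is an early transition state.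

Which way does charge move between the molecules? The orbital energies come into it: the gap from the HOMO of partner B to the LUMO of partner A at B3LYP-D3(BJ)/def2-SVP, 6.2 eV, is larger than the gap from the HOMO of partner A to the LUMO of partner B at B3LYP-D3(BJ)/def2-SVP, 2.9 eV. The transfer itself is a separate number: partner A has given up 0.06 e of charge at the transition state.

What remains is the height of the climb, and an energy needs its convention stated: what follows is electronic energy at ωB97M-V/def2-TZVP on geometries from B3LYP-D3(BJ)/def2-SVP in the gas phase wherever nothing else is named, with each barrier counted from the complex of the two partners. What does it cost to bend each molecule into its shape at the saddle point? The 20.8 kcal/mol of electronic energy to distort partner A, the 5.7 kcal/mol of electronic energy to distort partner B and the electronic interaction energy of -21.6 kcal/mol between them add up to the barrier of 4.9 kcal/mol in electronic energy above the separated molecules at B3LYP-D3(BJ)/def2-SVP in the gas phase. Where does the ring closure end in energy? The path finishes with a reaction energy of -34.8 kcal/mol in electronic energy between the minima at the two ends of the path at ωB97M-V/def2-TZVP//B3LYP-D3(BJ)/def2-SVP in the gas phase. And how high is the climb from the complex? The calculation arrives at a barrier of 17.2 kcal/mol in electronic energy above the complex of the two partners at ωB97M-V/def2-TZVP//B3LYP-D3(BJ)/def2-SVP in the gas phase. As to the climb, the blind forecast of 12.0 kcal/mol for the barrier in electronic energy above the complex of the two partners at ωB97M-V/def2-TZVP//B3LYP-D3(BJ)/def2-SVP in the gas phase lies 5.2 kcal/mol under the calculated value.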